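In `[CH:5]#[N+:2][CH2-:9].C[C:6]#[C:7]c1cccc(Cl)c1>>C[C:6]1=[C:7](c2cccc(Cl)c2)[CH:5]=[N:2][CH2:9]1`, a methyl group sits on C6 of the alkyne and a phenyl ring with a chlorine in the meta position sits on C7. The other molecule has one hydrogen on C5 and two on C9, with N2 between them; C5 is triply bonded to N2, which carries a formal plus charge, and C9 carries a formal minus charge. The step drawn here, read from left to right, is a 1,3-dipolar cycloaddition of a nitrile ylide to an alkyne. Two bonds form: C5-C7 joins the C5 end of the ylide to the alkyne carbon that holds the aryl ring, and C9-C6 joins the methylene end to the alkyne carbon that holds the methyl group. The product is a neutral five-membered ring. In it C7-C6 is a double bond, with the aryl ring on C7 and the methyl group on C6; C5 is bonded to C7 and doubly bonded to N2; C9 is a ring methylene between N2 and C6. The two barriers told here count from the separated molecules; in this class two molecules meet at the saddle point; all at B3LYP-D3(BJ)/def2-SVP in the gas phase, the geometries and harmonic frequencies too. Vibrations keep half a quantum each even at absolute zero: the zero-point energy; its change on the way to the saddle point goes into the barrier. With zero-point energy the barrier of this step reads 10.3 kcal/mol, in electronic energy 9.3 kcal/mol: they differ by the correction, +1.0 kcal/mol. Among 167 steps of this class the correction runs from +0.5 kcal/mol to +1.2 kcal/mol in four cases of five, with +0.9 kcal/mol as its median; the step told here lies inside that range. To estimate a further step of this class, add 0.9 kcal/mol to its electronic barrier and expect to be within 0.4 kcal/mol, as for at least four in five counted steps. Tried on this step: 9.3 kcal/mol and 0.9 kcal/mol add up to 10.2 kcal/mol; the calculation gives 10.3 kcal/mol: 0.1 kcal/mol off, inside the margin.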